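In `[CH2:6]=[S+:3][O-:8].C/[CH:5]=[CH:7]\c1cccnc1>>C[C@@H:5]1[CH2:6][S:3][O:8][C@@H:7]1c1cccnc1`, two bonds have to be made, C6-C5 and O8-C7, while C6-S3 drops to a single bond and C5-C7 drops to a single bond. As drawn, from left to right, this step is a 1,3-dipolar cycloaddition of a sulfine (a thiocarbonyl oxide) to an alkene. On the drawing, the methyl group stands on C5 and the pyridine ring on C7, and S3 carries both C6 and O8. The product `C[C@@H:5]1[CH2:6][S:3][O:8][C@@H:7]1c1cccnc1` has a five-membered ring made of C5, C6, S3, O8 and C7. The transition state in the calculation is endo, with methyl as the reference group.

Two things are open for a chemist planning this step. How high is the pass between these two partners? And when somebody quotes "the barrier", which number is meant, given that one saddle point carries several?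

What follows is electronic energy at ωB97M-V/def2-TZVP on geometries from B3LYP-D3(BJ)/def2-SVP in the gas phase wherever nothing else is named, with each barrier counted from the separated molecules. On that footing, the endo transition state has a barrier in electronic energy above the separated molecules at ωB97M-V/def2-TZVP//B3LYP-D3(BJ)/def2-SVP in the gas phase that comes to 20.0 kcal/mol. That is the starting figure, and the other kinds of energy can now be taken one at a time. Zero-point energy comes in next, which gives a barrier in electronic energy with zero-point energy above the separated molecules at ωB97M-V/def2-TZVP//B3LYP-D3(BJ)/def2-SVP in the gas phase that comes to 21.7 kcal/mol. The step from there to enthalpy brings a barrier in enthalpy above the separated molecules at ωB97M-V/def2-TZVP//B3LYP-D3(BJ)/def2-SVP in the gas phase that comes to 21.0 kcal/mol. The free energy is the next stop, and here the calculation has a barrier in free energy (harmonic, 1 atm) above the separated molecules at ωB97M-V/def2-TZVP//B3LYP-D3(BJ)/def2-SVP in the gas phase that comes to 34.2 kcal/mol. Put as a shift, going from electronic energy to free energy (harmonic, 1 atm) at B3LYP-D3(BJ)/def2-SVP in the gas phase raises the barrier, counted from the separated molecules, by 14.2 kcal/mol. Another choice concerns the low modes, and that treatment brings a barrier in free energy (low modes after Grimme, 1 atm) above the separated molecules at ωB97M-V/def2-TZVP//B3LYP-D3(BJ)/def2-SVP in the gas phase that comes to 34.8 kcal/mol.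

Then there is the standard state. The standard state of a free energy for dissolved molecules is the fixed reference concentration at which each species is taken to be present. On that reference, the pass stands at a barrier in free energy (harmonic, 1 M) above the separated molecules at ωB97M-V/def2-TZVP//B3LYP-D3(BJ)/def2-SVP in the gas phase that comes to 32.3 kcal/mol. With the other treatment of the low modes, the figure is a barrier in free energy (low modes after Grimme, 1 M) above the separated molecules at ωB97M-V/def2-TZVP//B3LYP-D3(BJ)/def2-SVP in the gas phase that comes to 32.9 kcal/mol.

What remains is where the step leads, the ring of the product. The step has a reaction energy in electronic energy between the minima at the two ends of the path at ωB97M-V/def2-TZVP//B3LYP-D3(BJ)/def2-SVP in the gas phase that comes to -29.7 kcal/mol. The path also shows a reaction energy in electronic energy between the minima at the two ends of the path at B3LYP-D3(BJ)/def2-SVP in the gas phase that comes to -35.3 kcal/mol.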